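Take the step as drawn, and read its groups off the structures before you do anything else: `COCc1ccc(/[N:4]=[C:1](\C)[N:6]=[N+:5]=[N-:8])cc1>>COCc1ccc(-[n:4]2[c:1](C)[n:6][n:5][n:8]2)cc1`. What sits on the reacting atoms? C1 carries a methyl group, and it also carries N6, the attached end of an azide group. N4 is joined to C1 by a double bond, and its other substituent is a benzene ring. That ring bears a methoxymethyl group at the position para to N4. What about the azide group? It runs N6, N5, N8 in a line. N5 carries the formal positive charge, N8 carries the formal negative charge, and N8 is the free terminal atom with no substituent on it. So you have one open chain of five atoms, N4, C1, N6, N5, N8, with the methyl group at its centre side and the benzene ring at its N4 end.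

The step drawn here, read from left to right, is an azide-tetrazole ring closure.

Now compare the two sides, atom by atom. How many molecules are involved? One: the reactant and the product are isomers, and every atom stays in the same molecule. Which atoms gain a new partner? N4 and N8 are the two ends of the chain, and they share no bond on the left. On the right they are bonded, so N4-N8 forms. It is the one new bond in the step, and it closes a five-membered ring of N4, C1, N6, N5 and N8. What happens to the bonds already in the chain? Draw the product with its double bonds placed and you can read that off. N4-C1 drops to a single bond. In the product N4 has three single bonds, to C1, to N8 and to the benzene ring. C1-N6 rises to a double bond, and N6-N5 drops to a single bond. N5-N8 stays in the chain as a ring bond, and the two formal charges of the azide group are gone from the drawn product.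

And the substituents? The methyl group stays on C1, and the benzene ring, with its methoxymethyl group, stays on N4. In the product they therefore stand on neighbouring atoms of the new ring.

How far a bond has come means the share that it has made of its change in Wiberg bond order between the path's two ends; energies are electronic, at B3LYP-D3(BJ)/def2-SVP, in the gas phase, counted from the minimum at the reactant end of the path. 14.0 kcal/mol is the barrier, -12.1 kcal/mol the reaction energy. The saddle point has N4-N8 at 2.17 Å (bond order 0.33). There the forming bond has come 24% of its way; in its class, 382 steps computed alike, the median is 36% and eight of ten lie between 23% and 39%: this step lies at the lower edge of that span. Cut in two at their median reaction energy, +0.9 kcal/mol, these steps part so: the half with the lower reaction energies has its saddle points at a median of 25%, the other half at 38%: in this class the bonds have come less far at the saddle points of the steps with the lower reaction energies; this step is of the half with the lower reaction energies. Beside two other classes computed alike, from the most downhill on, each with its median reaction energy and the median of how far the bonds have come at its saddle points: a 1,3-dipolar cycloaddition of a diazo compound to an alkyne, 233 steps: -44.0 kcal/mol, 27%; a [2+2] cycloaddition of a ketene with an alkene to a cyclobutanone, 53 steps: -28.4 kcal/mol, 41%; this step's class, 382 steps: +0.9 kcal/mol, 36%. At the more reliable ωB97M-V/def2-TZVP the median reaction energy for this step's class would be about -5 kcal/mol in place of +0.9 kcal/mol, so over half of the steps counted for it are downhill, not uphill.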